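I begin with the drawing: `C[CH:7]=[N+:9]=[N-:4].C/[CH:5]=[CH:8]\C=O>>C[C@@H:7]1[N:9]=[N:4][C@H:5](C)[C@@H:8]1C=O`. C7 carries a methyl group and is bonded to N9, and N9 is bonded to the terminal atom N4. On the other partner, C5 carries a methyl group and C8 carries the formyl group. C8-C5 is the double bond between them.

I commit to the bonds now. C7-C8 forms. N4-C5 forms. C8-C5 drops to a single bond, and C7-N9 drops to a single bond. C7, N9, N4, C5 and C8 then make a ring of five atoms, and the product is `C[C@@H]1N=N[C@H](C)[C@@H]1C=O`.

The step drawn here, read from left to right, is a 1,3-dipolar cycloaddition of a diazo compound to an alkene.

How high is the climb? From the structures one would expect the methyl groups on C7 and C5 to add mild resistance. The forecaster reasoned that two pi bonds would become two sigma bonds, and it expected a step that gives off energy. The forecaster thought that the weak nitrogen-nitrogen double bond of the ring would limit that release.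

I need a common scale before I take any number. Throughout, energies are given in electronic energy at ωB97M-V/def2-TZVP//B3LYP-D3(BJ)/def2-SVP in the gas phase and a barrier is counted from the separated molecules, unless something else is named.

I anchor everything on the bare climb. It comes out as a 10.4 kcal/mol barrier at ωB97M-V/def2-TZVP//B3LYP-D3(BJ)/def2-SVP in the gas phase, in electronic energy, above the separated molecules. The blind forecast of 14.0 kcal/mol for the barrier in electronic energy above the separated molecules at ωB97M-V/def2-TZVP//B3LYP-D3(BJ)/def2-SVP in the gas phase proved 3.6 kcal/mol too high.

Now I go through the kinds of energy, one at a time. Zero-point energy comes next, and I write a 12.3 kcal/mol barrier at ωB97M-V/def2-TZVP//B3LYP-D3(BJ)/def2-SVP in the gas phase, in electronic energy with zero-point energy, above the separated molecules. With enthalpy I have an 11.3 kcal/mol barrier at ωB97M-V/def2-TZVP//B3LYP-D3(BJ)/def2-SVP in the gas phase, in enthalpy, above the separated molecules.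

Next comes the activation quantity that weighs heat against disorder on the way to the saddle point, the one on which the rate of a step depends.

The harmonic treatment gives a 25.3 kcal/mol barrier at ωB97M-V/def2-TZVP//B3LYP-D3(BJ)/def2-SVP in the gas phase, in free energy (harmonic, 1 atm), above the separated molecules. Treating the low modes after Grimme, I get a 25.5 kcal/mol barrier at ωB97M-V/def2-TZVP//B3LYP-D3(BJ)/def2-SVP in the gas phase, in free energy (low modes after Grimme, 1 atm), above the separated molecules. I change the standard state and keep the harmonic modes, and I note a 23.4 kcal/mol barrier at ωB97M-V/def2-TZVP//B3LYP-D3(BJ)/def2-SVP in the gas phase, in free energy (harmonic, 1 M), above the separated molecules. With the low modes after Grimme at that standard state, I arrive at a 23.6 kcal/mol barrier at ωB97M-V/def2-TZVP//B3LYP-D3(BJ)/def2-SVP in the gas phase, in free energy (low modes after Grimme, 1 M), above the separated molecules.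

Where do I count from? So far I have counted from the separated molecules. The two partners can also sit together as a complex, and that minimum is a starting point of its own. From it, the bare climb is a 15.8 kcal/mol barrier at ωB97M-V/def2-TZVP//B3LYP-D3(BJ)/def2-SVP in the gas phase, in electronic energy, above the complex of the two partners. The same complex, in the last kind of free energy, gives a 19.0 kcal/mol barrier at ωB97M-V/def2-TZVP//B3LYP-D3(BJ)/def2-SVP in the gas phase, in free energy (low modes after Grimme, 1 M), above the complex of the two partners.

Where does the step lead? The path ends with a -32.8 kcal/mol reaction energy at ωB97M-V/def2-TZVP//B3LYP-D3(BJ)/def2-SVP in the gas phase, in electronic energy, between the minima at the two ends of the path. The smaller basis gives a -23.8 kcal/mol reaction energy at B3LYP-D3(BJ)/def2-SVP in the gas phase, in electronic energy, between the minima at the two ends of the path. The separated molecules give a -38.7 kcal/mol reaction energy at ωB97M-V/def2-TZVP//B3LYP-D3(BJ)/def2-SVP in the gas phase, in electronic energy, between the separate, relaxed molecules of the two sides. On the energy of the whole step, the blind forecast of -33.0 kcal/mol for the reaction energy in electronic energy between the separate, relaxed molecules of the two sides at ωB97M-V/def2-TZVP//B3LYP-D3(BJ)/def2-SVP in the gas phase proved 5.7 kcal/mol too high.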